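Which groups sit on or next to the reacting atoms? The labelled reaction is `O=[S@@:3]1[CH2:8][CH:9]=[CH:7][C@@H:6](c2ccncc2)[O:2]1>>O=[S:3]=[O:2].c1cc(/[CH:6]=[CH:7]\[CH:9]=[CH2:8])ccn1`. The molecule on the left is one ring of six atoms: S3, C8, C9, C7, C6 and O2, in that order around it. C6 carries a pyridine ring, bound through the ring carbon opposite the ring nitrogen, and one hydrogen; its neighbours in the ring are C7 and O2. C8 is a methylene group between S3 and C9 and carries no other group. C9 and C7 carry one hydrogen each and are joined by the ring's double bond. S3 carries an oxygen outside the ring by a double bond, and its neighbours in the ring are O2 and C8. Both S3 and C6 are drawn as stereocentres.

As drawn, from left to right, this step is a retro-hetero-Diels-Alder loss of sulfur dioxide from a sultine to a diene.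

Which molecules stand on the right? There are two. One is sulfur dioxide, built from S3, O2 and the oxygen that S3 already carries. The other is the diene, an open chain of C8, C9, C7 and C6, with a methylene end at C8 and the pyridine ring on C6.

Which bonds break? Two bonds break: C8-S3 and C6-O2. No pair of atoms that starts unbonded ends up bonded, so the drawing shows no new link between atoms.

What becomes of the bonds that stay? C9-C7 drops to a single bond. C8-C9 rises to a double bond, and C7-C6 rises to a double bond. O2-S3 rises to a double bond too. The pyridine ring keeps its bonds as drawn.

Where do the breaking bonds stand relative to the groups? C6-O2 sits at the carbon that bears the pyridine ring. C8-S3 sits at the methylene carbon. O2 and S3, the far ends of these two bonds, are bonded to each other and leave as one molecule.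

What shape do the reacting atoms take? In the calculation they form a ring of six atoms at the saddle point, and that shape is endo.

How far a bond has come means the share that it has made of its change in Wiberg bond order between the path's two ends; energies are electronic, at B3LYP-D3(BJ)/def2-SVP, in the gas phase, counted from the minimum at the reactant end of the path. This step's barrier is 20.8 kcal/mol and its reaction energy +8.1 kcal/mol. The saddle point has C8-S3 at 2.24 Å (bond order 0.43) and C6-O2 at 2.00 Å (bond order 0.37).

The 276 steps of its class, computed alike, have a median of 55% for how far the two breaking bonds have come at the saddle point, and eight of ten lie between 53% and 57%; here it is 56% on the mean: this step lies at the upper edge of that span, within a point of its end. These steps split at their median reaction energy, +7.3 kcal/mol: the less uphill half has its saddle points at a median of 54%, the other half at 56%: in this class the bonds have come less far at the saddle points of the less uphill steps; this step is of the more uphill half. Taken class by class, 167 classes computed alike: the classes' saddle points lie at a median of 26% in the third with the most downhill median reaction energies (-107.9 kcal/mol to -35.0 kcal/mol), 39% in the middle third, 51% in the third at the uphill end (-7.8 kcal/mol to +38.4 kcal/mol); this step's class, at +7.3 kcal/mol, belongs to the last third; for related steps textbooks know this direction, the more downhill the earlier the saddle point, as the Hammond postulate. Eight of ten or more of the steps of this step's class keep within 2 points of its median; allow for as much on a next step of the class; less far the less uphill that next step is.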